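Which groups sit on or next to the reacting atoms in `C[C:9]1=[C:8](c2ccc(C(F)(F)F)cc2)[CH2:3]S[CH2:1]1>>C[c:9]1[c:8](-c2ccc(C(F)(F)F)cc2)[cH:3]s[cH:1]1.[H][H]`?

As drawn, from left to right, this step is a loss of dihydrogen from a five-membered ring (a 1,4-elimination across the ring).

The reactant is a five-membered ring of four carbons and one sulfur, with a double bond between C8 and C9. The reacting carbons, C1 and C3, are the two methylene carbons of that ring, and each is bonded to the sulfur. C1 bears H1 and another hydrogen, and its carbon neighbour is C9, which carries a methyl group. C3 bears H3 and another hydrogen, and its carbon neighbour is C8, which carries a phenyl ring with a trifluoromethyl group para to the link.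

Which bonds change, and between which atoms? The C3-H3 and C1-H1 bonds break, and the two hydrogens they release meet in a new bond, H3-H1. Inside the ring, C3-C8 rises to a double bond, C9-C1 rises to a double bond, and C8-C9 drops to a single bond.

What is new in the products? The ring of `C[c:9]1[cH:1]s[cH:3][c:8]1-c1ccc(C(F)(F)F)cc1` is a thiophene, in which C1 and C3 bear one hydrogen each. H3 and H1 leave the ring as `[H][H]`, a molecule of dihydrogen.

Both barriers are electronic energies in the gas phase, counted from the reactant at its lowest located minimum, on geometries from B3LYP-D3(BJ)/def2-SVP. This step's barrier is 63.7 kcal/mol at M06-2X/def2-TZVP and 62.7 kcal/mol at ωB97M-V/def2-TZVP: it moves by -1.0 kcal/mol. Over 266 steps of the class, computed alike, that change has a median of -1.1 kcal/mol; its middle eight tenths run from -1.7 kcal/mol to -0.9 kcal/mol: this step lies inside that span. For a next step computed alike expect the barrier at ωB97M-V/def2-TZVP within 0.6 kcal/mol of its barrier at M06-2X/def2-TZVP plus the class's median: eight of ten or more of the counted steps lay inside. Left as they are, this step's two barriers are 1.0 kcal/mol apart; adding the median gives 62.6 kcal/mol and leaves 0.1 kcal/mol: within the allowance. This step is not among the 266 steps counted.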